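The reactant `C[C:8](=[O:1])[N:2](c1ccc(C(F)(F)F)cc1)[SiH3:4]` carries three groups on its nitrogen N2: a silyl group through Si4, an acetyl group through its carbonyl carbon C8, and a phenyl ring with a trifluoromethyl group para to N2. Beside N2, the carbon C8 bears a methyl group and the doubly bonded oxygen O1. The product is `C/[C:8]([O:1][SiH3:4])=[N:2]\c1ccc(C(F)(F)F)cc1`. The step drawn here, read from left to right, is a 1,3-shift of a silyl group from nitrogen to oxygen.

The molecule on the left is an amide whose nitrogen bears silicon, and the molecule on the right is a silyl imidate. The two atoms that share the silyl group between them, N2 and O1, are both attached to C8, and they form the ends of the chain N2, C8, O1. Si4 bears three hydrogens on each side of the step. Its fourth partner is N2 in the reactant and O1 in the product: Si4-O1 is the new bond, and Si4-N2 is lost. Within the chain, N2-C8 rises to a double bond and C8-O1 drops to a single bond. N2 has three neighbours in the reactant, namely Si4, C8 and a ring carbon; in the product it has two, C8 and that ring carbon. O1 has one neighbour in the reactant and two in the product. As drawn, the methyl group on C8 and the aryl ring on N2 stand on the same side of the new double bond, with the silyloxy group on the opposite side.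

Each reaction energy is taken between the reactant and the product, each at its lowest located minimum; both levels are run on one set of geometries, from B3LYP-D3(BJ)/def2-SVP; the energies are electronic, in the gas phase. At B3LYP-D3(BJ)/def2-SVP this step's reaction energy is 1.7 kcal/mol; at ωB97M-V/def2-TZVP it is 0.3 kcal/mol: a shift of -1.4 kcal/mol. In this class, with 198 steps counted, the median shift is -1.7 kcal/mol, with eight of ten between -2.9 kcal/mol and -1.3 kcal/mol; this step is among those counted and lies inside that span. On a further step of the class, its reaction energy at B3LYP-D3(BJ)/def2-SVP less 1.7 kcal/mol stands for the one at ωB97M-V/def2-TZVP, with a margin of 1.2 kcal/mol (how far that span reaches from its median); it is the shift's spread that the margin measures: how near either level comes to the true value is another matter. Worked on this step, 1.7 kcal/mol less 1.7 kcal/mol makes 0.0 kcal/mol; the value computed at ωB97M-V/def2-TZVP is 0.3 kcal/mol; the two values lie 0.3 kcal/mol apart, inside the margin.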